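Look at the drawing before anything else. The reactant is `CC[C@@H](O)CC#N`, with labels `CC[C@@H](O)[CH2:2][C:4]#[N:3]`. C2 is a methylene carbon. On one side it carries the cyano group, whose carbon is C4 and whose nitrogen is N3. On the other side it is joined to the stereocentre, which bears a hydroxyl group and an ethyl chain. The product is `[C-:4]#[N+:3][CH2:2][C@H](O)CC`: the same skeleton, the same stereocentre, but now the nitrogen is attached to C2, with a formal positive charge on N3 and a formal negative charge on C4.

Which bonds must change? Only two. C2-C4 breaks, and C2-N3 forms. The three reacting atoms make a ring of three atoms at the transition state.

What would you expect from the structures alone? A forecaster who saw no number reasoned like this. The forecaster pictured the methylene carbon bridging both ends of the cyano unit while that unit slides sideways. It reasoned that nothing from outside helps, so the cost should be that of stretching a strong carbon-carbon bond with only partial repayment from the incoming bond to nitrogen. The forecaster thought the hydroxyl group and the ethyl chain would be spectators, and it expected the barrier to be high on that account. The forecaster argued that C2-C4 would have to lengthen before C2-N3 could begin to shorten. The forecaster assumed the product would be the less stable isomer, and it expected the transition state to lie toward the product side, which it called late. The forecaster reasoned that there would be one saddle and no intermediate, so the path should run in a single stage.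

Now walk along the path with me. Two conventions come before the numbers. On energies: unless something else is named, an energy here is an electronic energy at B3LYP-D3(BJ)/def2-SVP in the gas phase, and a barrier is counted from the minimum at the reactant end of the path. On bonds: by bond order is meant the Wiberg bond order in the IAO basis.

Where do the three atoms stand at the start of the stretch? Watch the distance from C2 to the nitrogen and the bond from C2 to the cyano carbon: the calculation finds that 1% into the stretch of the path in which the bonds change, the electronic energy at B3LYP-D3(BJ)/def2-SVP in the gas phase stands at 38.5 kcal/mol above the minimum at the reactant end of the path; C2-N3 is 2.25 Å long (bond order 0.06), C2-C4 is 1.53 Å long (0.98).

Next, keep your eye on the same two distances at the middle of the stretch, where C2 is held between both ends of the cyano unit. There the calculation finds that 50% into that stretch the energy stands at 64.2 kcal/mol; C2-N3 is 1.78 Å long (bond order 0.54), C2-C4 is 1.84 Å long (0.46).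

Where does the top of the path come? According to the calculation, the transition state comes at 44% of the stretch of the path in which the bonds change. On its position: the blind forecast that the transition state would be late does not hold: judged by how far the bond changes have come, the transition state is central.

Do the two bonds change one after the other? On the sequence: the forecast that C2-C4 would change before C2-N3 along the path stays open: the calculation does not settle it.

How many stages does the path have? On its shape: the forecast that the path would run in one stage holds: the path runs in one stage.

How high is the climb? The calculation gives a barrier of 64.7 kcal/mol in electronic energy above the minimum at the reactant end of the path at B3LYP-D3(BJ)/def2-SVP in the gas phase. A second treatment on the same geometry gives a barrier of 59.3 kcal/mol in electronic energy above the minimum at the reactant end of the path at ωB97M-V/def2-TZVP//B3LYP-D3(BJ)/def2-SVP in the gas phase. As for the height, the blind forecast of 60.0 kcal/mol for the barrier in electronic energy above the minimum at the reactant end of the path at B3LYP-D3(BJ)/def2-SVP in the gas phase came out 4.7 kcal/mol too low.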